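For `CC(=O)[CH:5]=[N+:4]=[N-:2].FC(F)(F)[C:9]#[CH:8]>>CC(=O)[C@@H:5]1[N:4]=[N:2][CH:8]=[C:9]1C(F)(F)F`, how far along its path does the saddle point lie, and where does that stand among steps of the same class?

Start with the bonds. Two bonds have to be made, C5-C9 and N2-C8, and neither exists in the starting molecules. Nothing is drawn as breaking outright. C5-N4, drawn as a double bond in the diazo compound, drops to a single bond, and C9-C8 goes from the triple bond of the alkyne to a double bond. N4 and N2 are joined by a double bond as drawn on both sides of the arrow.

As drawn, from left to right, this step is a 1,3-dipolar cycloaddition of a diazo compound to an alkyne.

Now take each partner atom by atom. `CC(=O)[CH:5]=[N+:4]=[N-:2]` offers a chain of three reacting atoms: C5, N4 and N2. N4 carries the formal positive charge and N2 the formal negative charge. C5 bears one hydrogen and an acetyl group, so the carbonyl carbon of that group stands directly next to a reacting atom, and a methyl group sits on that carbonyl carbon.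

`[CH:8]#[C:9]C(F)(F)F` offers two reacting atoms, C8 and C9. C8 is the end of the alkyne and bears one hydrogen. C9 bears the trifluoromethyl group, so three fluorine atoms sit on the carbon next to C9.

The labels tell us which end meets which: C5 joins C9, and N2 joins C8. In the product `CC(=O)[C@@H:5]1[N:4]=[N:2][CH:8]=[C:9]1C(F)(F)F`, the atoms C5, N4, N2, C8 and C9 make up a ring of five atoms. Go round it slowly: C5 is joined to N4, N4 to N2 by a double bond, N2 to C8, C8 to C9 by a double bond, and C9 back to C5. C5 has four different neighbours in the product: its hydrogen, the acetyl group, N4 and C9. The acetyl group and the trifluoromethyl group therefore stand on neighbouring ring atoms, and C8 keeps its hydrogen.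

Between the two ends lies the saddle point, where the reacting atoms form a ring of five atoms and the carbonyl of the acetyl group is s-cis to the reacting C5-N4 double bond. How far have C5-C9 and N2-C8 come at that point?

A bond's progress is the share made of its change in Wiberg bond order from end to end of the path; the energies, electronic, in the gas phase, at B3LYP-D3(BJ)/def2-SVP, count from the complex of the two partners. This step's barrier is 17.6 kcal/mol and its reaction energy -42.6 kcal/mol. At the saddle point C5-C9 measures 2.23 Å (bond order 0.31) and N2-C8 measures 2.22 Å (bond order 0.30). The 233 steps of its class, computed alike, have a median of 27% for how far the two forming bonds have come at the saddle point, and eight of ten lie between 23% and 30%; here it is 29% on the mean: this step lies at the upper edge of that span, within a point of its end. Of these steps the half with a reaction energy of -44.0 kcal/mol or under has its saddle points at a median of 25%, the other half at 28%: in this class the bonds have come less far at the saddle points of the more downhill steps; this step is of the less downhill half. Beside two other classes computed alike, from the most downhill on, each with its median reaction energy and the median of how far the bonds have come at its saddle points: this step's own class, 233 steps: -44.0 kcal/mol, 27%; 32 steps of the kind a cycloreversion of a primary ozonide to a carbonyl oxide and a carbonyl compound: -10.1 kcal/mol, 54%; 632 steps of the kind an electrocyclic ring opening of a cyclobutenone to a vinylketene: -1.5 kcal/mol, 59%. Eight of ten or more of the steps of this step's class keep within 4 points of its median; allow for as much on a next step of the class; less far the more downhill that next step is.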